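`C=CC[N+:1](=[CH2:9])[O-:8].N#CC[CH:3]=[CH2:7]>>C=CC[N:1]1[CH2:9][CH2:7][C@@H:3](CC#N)[O:8]1`

`CC[N+:1](=[CH2:9])[O-:8].N#CC[CH:3]=[CH2:7]>>CC[N:1]1[CH2:9][CH2:7][C@H:3](CC#N)[O:8]1`

The two reactions shown share their class: either one, taken from left to right as drawn, is a 1,3-dipolar cycloaddition of a nitrone to an alkene.

In the allyl member and the ethyl member alike, the left-hand side has two molecules. One is the alkene, whose double bond joins C3 and C7 and whose C3 carries a cyanomethyl group. The other is a nitrone: N1 is double-bonded to the methylene carbon C9 and single-bonded to O8, with a formal positive charge on N1 and a formal negative charge on O8. The right-hand side of each reaction has one neutral molecule with a five-membered ring, running N1, C9, C7, C3, O8 and back to N1. Two bonds are new on that side: C9-C7 and O8-C3. C9-N1 drops to a single bond, C7-C3 drops to a single bond, and the two formal charges are gone. The one group that is changed is the substituent on N1: an allyl group in the allyl member, an ethyl group in the ethyl member. On both sides of each reaction it sits directly on N1, an atom whose bond to C9 changes, and none of the group's own bonds changes. In the allyl member, the group's carbon-carbon double bond begins at the second carbon out from N1.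

Reactants and products keep their gas-phase structures, and the solvent model is applied to these in a single-point calculation; two reaction energies within 1.0 kcal/mol of each other are too close to call; otherwise the more negative one is named as the lower; the reaction energies compared are electronic ones, from the single level B3LYP-D3(BJ)/def2-SVP; for both members the reaction energy is taken between the separate, relaxed molecules of the two sides, right-hand side less left-hand side. The allyl member's reaction energy in the gas phase amounts to -35.6 kcal/mol, the ethyl member's to -33.5 kcal/mol; the allyl member's reaction energy is the lower of the two, by 2.1 kcal/mol. For the reaction energy in a conductor-like polarizable continuum model of toluene the calculation returns -33.1 kcal/mol for the allyl member and -31.8 kcal/mol for the ethyl member, so that the allyl member lies 1.3 kcal/mol lower. Run the ethyl member's reaction forwards and the allyl member's backwards, on paper: the energy of that exchange is the ethyl member's reaction energy less the allyl member's. The step from the gas phase to the conductor-like model of toluene changes the reaction energy of the allyl member by +2.5 kcal/mol and that of the ethyl member by +1.7 kcal/mol: the difference goes from +2.1 kcal/mol to +1.3 kcal/mol, a change of 0.8 kcal/mol. From 353 reactions of this class 286 pairs were formed and counted: the median shift of a reaction energy is 2.1 kcal/mol in size, the median change of a difference 0.4 kcal/mol; eight in ten differences change by 0.7 kcal/mol or less; for the 195 pairs that can be ranked in the gas phase, the ranking in the conductor-like model of toluene is the same in 176, reversed in none and too close to call in 19; that count includes this pair. Looking ahead to the next pair of this class, the difference in the gas phase is kept as the estimate in the conductor-like model of toluene, with 0.7 kcal/mol either way covering eight cases out of ten; the lower member stays the lower in 176 of 195 pairs that can be ranked; for a single reaction energy the median shift is 2.1 kcal/mol, two times the difference's 0.4 kcal/mol or more; the accuracy of the continuum model is not what these counts test. Carried over unchanged, this pair's difference would be off by 0.8 kcal/mol, outside the 0.7 kcal/mol allowed; in the gas phase as in the conductor-like model of toluene, the lower reaction energy belongs to the allyl member.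

How often such an estimate holds was counted on some computed cases of the class; for further cases it may hold less often.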